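`FC(F)(F)[C:1]#[N+:7][O-:5].CN(C)C(=O)[C:6]#[N:4]`

A trifluoromethyl group sits on C1 of `FC(F)(F)[C:1]#[N+:7][O-:5]`, and C1 is joined by a triple bond to N7, which carries O5. A dimethylamide group sits on C6 of `CN(C)C(=O)[C:6]#[N:4]`, attached through its carbonyl carbon, and C6 is joined by a triple bond to N4. The reaction as drawn is `FC(F)(F)[C:1]#[N+:7][O-:5].CN(C)C(=O)[C:6]#[N:4]>>CN(C)C(=O)[c:6]1[o:5][n:7][c:1](C(F)(F)F)[n:4]1`. As drawn, from left to right, this step is a 1,3-dipolar cycloaddition of a nitrile oxide to a cyano group.

Two bonds form. N4, the cyano nitrogen, bonds to C1, the carbon of the nitrile oxide, and this new bond is C1-N4. O5, which bears the negative formal charge, bonds to C6, the cyano carbon, and this new bond is O5-C6. C1-N7 drops to a double bond in the product. N4-C6 also drops to a double bond there. N7 bears the positive formal charge in the nitrile oxide, and the product is drawn with no formal charges at all. The five-membered ring of the product runs from O5 to N7, C1, N4 and C6, and C6 closes back onto O5.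

Each barrier stands above the separated molecules; every barrier here is an electronic energy at B3LYP-D3(BJ)/def2-SVP; nothing was optimised in a solvent model: the gas-phase geometries are kept, and the energy in such a model is computed on them as they are. This step has a barrier of 8.6 kcal/mol in the gas phase and one of 11.6 kcal/mol in a conductor-like polarizable continuum model of acetonitrile, a shift of +3.0 kcal/mol with the change of medium. Looking at all 66 counted steps of this class, the shifts centre on a median of +3.7 kcal/mol, with eight of ten inside +2.7 kcal/mol to +5.1 kcal/mol; this step, itself counted, lies within that span. Where a further step of this class comes in, the barrier in the conductor-like model of acetonitrile is estimated as the one in the gas phase plus 3.7 kcal/mol; the margin that goes with the estimate is 1.4 kcal/mol, the farthest that the span runs from its median; the margin speaks of the shift alone and leaves open whether the continuum model is right. For the step at hand, 8.6 kcal/mol plus 3.7 kcal/mol gives 12.3 kcal/mol; the calculation in the conductor-like model of acetonitrile gives 11.6 kcal/mol, so that 0.7 kcal/mol lies between the two, inside the margin; with nothing added the gap would be 3.0 kcal/mol.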